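`C[C:7]#[N+:3][CH-:2]/[C:9](C)=[N:4]/c1ccc(C(F)(F)F)cc1`

One bond has to be made, C7-N4, and none has to be broken outright, in the reaction `C[C:7]#[N+:3][CH-:2]/[C:9](C)=[N:4]/c1ccc(C(F)(F)F)cc1>>C[c:7]1[n:3][cH:2][c:9](C)[n:4]1-c1ccc(C(F)(F)F)cc1`. As drawn, from left to right, this step is a ring closure of a C-imidoyl nitrile ylide to an imidazole. The reactant is an open chain whose reacting atoms run in the sequence C7, N3, C2, C9, N4, with the two chain ends C7 and N4 unconnected. C7-N3 is drawn as a triple bond, C2-C9 as a single bond and C9-N4 as a double bond. The drawing of the reactant carries two formal charges, plus on N3 and minus on C2, and the molecule as a whole is neutral. The product is an imidazole, a five-membered ring of three carbons and two nitrogens, and its drawing carries no formal charge. The new bond C7-N4 closes that ring. C9-N4 drops to a single bond, and C2-C9 rises to a double bond. C7-N3, the triple bond of the reactant, is a double bond in the ring as drawn with alternating bonds. At the reacting atoms, C7 carries a methyl group, C9 carries the second methyl group and C2 carries one hydrogen. N4 carries a phenyl ring with a trifluoromethyl group para to the nitrogen. In the product, C7 is the ring carbon between N3 and N4, and N4 is the ring nitrogen with three bonds to carbon. Everything here is at B3LYP-D3(BJ)/def2-SVP in the gas phase, the geometries and harmonic frequencies too; the class is one in which one molecule becomes another; both reaction energies are differences between the reactant and the product, each at its lowest located minimum, product side less reactant side. This step's reaction energy is -54.8 kcal/mol in electronic energy and -52.1 kcal/mol with zero-point energy: a correction of +2.7 kcal/mol. The correction is a change in zero-point energy, the energy that every vibration keeps even at absolute zero: as many molecules leave as entered, and what changes is how stiff the vibrations are. Whatever the class, over 14,077 computed steps in which one molecule becomes another, the largest with 26 non-hydrogen atoms, the middle one of the corrections is 0.0 kcal/mol; four in five stay between -0.9 kcal/mol and +1.8 kcal/mol; where no class is known, nothing is added to the electronic reaction energy; keep a margin of 1.8 kcal/mol. Counting this class alone, 43 steps give a median correction of +3.0 kcal/mol, four in five between +2.7 kcal/mol and +3.3 kcal/mol; this step lies at the lower end of that range. The finer rule puts the reaction energy with zero-point energy of a further step of the class at its electronic reaction energy plus 3.0 kcal/mol, margin 0.3 kcal/mol, that range's farthest reach from its median; both margins are on the correction between the two kinds of energy, neither on the level's own error. Worked on this step, the rule by the count of molecules keeps -54.8 kcal/mol; computed: -52.1 kcal/mol; 2.7 kcal/mol apart, outside the count's margin of 1.8 kcal/mol. By the class's median, -54.8 kcal/mol plus 3.0 kcal/mol, the estimate for this step is -51.8 kcal/mol: a gap of 0.3 kcal/mol to the computed -52.1 kcal/mol, inside the class's margin of 0.3 kcal/mol; of the two the class's rule lands nearer. With the geometries unchanged, a better level, ωB97M-V/def2-TZVP, gives this step an electronic reaction energy of -62.2 kcal/mol.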